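Here are the bonds to make and break: in `C[CH:2]1[NH:8][C:5](O)(O)[CH2:7]1>>O[C:5](O)=[NH:8].C[CH:2]=[CH2:7]`, C5-C7 and C2-N8 break, C2-C7 rises to a double bond, and C5-N8 rises to a double bond. Steps of two public data sets, computed anew, with the same pattern of forming, breaking and order-changing bonds between the same elements make up its class.

What is the molecule on the left? You are looking at `C[CH:2]1[CH2:7][C:5](O)(O)[NH:8]1`, a saturated ring of four atoms: three carbons and one nitrogen. Walk round it and you can name each link: C2 is bonded to N8, N8 to C5, C5 to C7, and C7 back to C2. Every one of these ring bonds is drawn as a single bond, and the molecule carries no formal charge.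

What does each ring atom carry? C2 bears a methyl group and one hydrogen. N8 bears one hydrogen. C5 bears two hydroxyl groups and no hydrogen, and C7 is a methylene carbon with two hydrogens.

Where do the breaking bonds lie in that ring? C5-C7 and C2-N8 share no atom, so they are opposite sides of the ring. The other two sides, C2-C7 and C5-N8, also share no atom, and each keeps its two atoms joined. At the saddle point of the step, the reacting atoms form a ring of four atoms: C2, C7, C5 and N8.

How do the ring atoms divide? C5 and N8 leave as `[NH:8]=[C:5](O)O`, a neutral molecule with a new carbon-nitrogen double bond, and C5 now bears both hydroxyl groups and that double bond. C2 and C7 leave as `[CH2:7]=[CH:2]C`, with a new carbon-carbon double bond, and the methyl group stays on C2.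

Gas phase, electronic energies, barriers from the minimum at the reactant end of the path; the geometries come from B3LYP-D3(BJ)/def2-SVP. The barrier of this step: 66.8 kcal/mol at M06-2X/def2-TZVP; 66.8 kcal/mol at ωB97M-V/def2-TZVP; the move, 0.0 kcal/mol. Among the 85 steps of its class computed alike the median move is +0.6 kcal/mol; between -0.3 kcal/mol and +1.7 kcal/mol lie eight of ten: this step lies inside that span. What to allow for on a next step of this class computed alike: 1.1 kcal/mol around the barrier at M06-2X/def2-TZVP with the class's median added, as in eight of ten or more of these steps. This step's own sum, 67.4 kcal/mol, misses its barrier at ωB97M-V/def2-TZVP by 0.6 kcal/mol: within the allowance; with nothing added the two barriers lie 0.0 kcal/mol apart; this step is itself among the 85 steps counted.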